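`CC(=O)O[C:5]1=[CH:8][C:6](=[O:7])[C:10](=[O:1])[O:2]1`

In the reactant, an acetoxy group sits on C5 of the five-membered ring, attached through its ester oxygen, and the neighbouring ring atom C8 carries one hydrogen. The step as drawn is `CC(=O)O[C:5]1=[CH:8][C:6](=[O:7])[C:10](=[O:1])[O:2]1>>CC(=O)O[C:5]([CH:8]=[C:6]=[O:7])=[O:2].[C-:10]#[O+:1]`. The step drawn here, read from left to right, is a loss of carbon monoxide from a furan-2,3-dione to an alpha-oxoketene. The reactant `CC(=O)O[C:5]1=[CH:8][C:6](=[O:7])[C:10](=[O:1])[O:2]1` has O2, C5, C8, C6 and C10 as its ring atoms. C5 is bonded to O2 and double-bonded to C8. C6 and C10 are adjacent carbonyl carbons, C6 bearing O7 and C10 bearing O1, and C10 is the ring atom between O2 and C6. Two bonds break, both at C10: O2-C10 and C10-C6. C10 and O1 leave as the carbon monoxide `[C-:10]#[O+:1]`, drawn with a negative formal charge on C10 and a positive one on O1, and C10-O1 rises to a triple bond. The remaining fragment `CC(=O)O[C:5](=[O:2])[CH:8]=[C:6]=[O:7]` is open-chain. In it O2-C5 rises to a double bond, C8-C5 drops to a single bond, and C6-C8 rises to a double bond. C5 now bears the carbonyl oxygen O2 beside the acetoxy group, and C6 stands between two double bonds, one to C8 and one to O7. The two barriers are taken from the reactant at its lowest located minimum; one level serves throughout, B3LYP-D3(BJ)/def2-SVP, for geometries and harmonic frequencies too; free energies are for an ideal gas at 1 atm, 298.15 K; in this class one molecule passes through the saddle point. To the electronic barrier are added the changes in zero-point energy and thermal enthalpy and the entropy term, which is minus the temperature times the change in entropy. This step's barrier is 21.4 kcal/mol in electronic energy and 17.4 kcal/mol in free energy: a correction of -4.0 kcal/mol. -2.0 kcal/mol is the entropy term by itself: translation and nearly all rotation of the single molecule carry through to the saddle point unchanged. Over 337 counted steps of the class: a median correction of -4.1 kcal/mol, -4.5 kcal/mol to -3.2 kcal/mol for four in five; this step's correction lies inside that range. To estimate a further step of this class, take 4.1 kcal/mol off its electronic barrier and expect to be within 0.9 kcal/mol, as for at least four in five counted steps. Here: 21.4 kcal/mol less 4.1 kcal/mol leaves 17.3 kcal/mol, against 17.4 kcal/mol computed: 0.1 kcal/mol apart, inside the margin.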